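A: Look at the groups in `C[SiH:5](C)[O:6]/[CH:3]=[CH:2]\[C:8](c1ccoc1)=[O:1]>>C[SiH:5](C)[O:1]/[C:8](c1ccoc1)=[CH:2]\[CH:3]=[O:6]`. Si5 carries two methyl groups and one hydrogen, and it sits on O6. C3 bears O6, C8 bears O1 and the furan ring, and C2 joins C3 to C8.

B: What kind of step is that?

A: As drawn, from left to right, this step is a 1,5-shift of a silyl group between the two oxygens of a silyl enol ether of a 1,3-dicarbonyl compound.

B: Which bonds must change, going by the drawing?

A: O1-Si5 forms and O6-Si5 breaks. C8-C2 rises to a double bond, and C3-O6 rises to a double bond. O1-C8 drops to a single bond, and C2-C3 drops to a single bond. C8 starts as a ketone carbon, and C3 ends as an aldehyde carbon.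

B: What would one expect from the structures alone?

A: The forecaster pictured silicon bound briefly to both oxygens. It reasoned that the shift should be facile because silicon would expand its coordination readily and the two silicon-oxygen bonds would be alike in strength.

B: And the energy of the two ends?

A: The forecaster judged a ketone carbonyl sturdier than an aldehyde carbonyl. It reasoned that the new enol ether double bond and the aldehyde conjugation would compensate only in part. It expected the product to lie above the reactant.

B: Then let us have the calculation.

A: What follows is electronic energy at ωB97M-V/def2-TZVP on geometries from B3LYP-D3(BJ)/def2-SVP in the gas phase, with each barrier counted from the reactant at its lowest located minimum, wherever nothing else is named.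

B: How high is the saddle point?

A: The calculation places it at a barrier of 7.3 kcal/mol in electronic energy above the reactant at its lowest located minimum at ωB97M-V/def2-TZVP//B3LYP-D3(BJ)/def2-SVP in the gas phase. The blind forecast of 17.0 kcal/mol for the barrier in electronic energy above the reactant at its lowest located minimum at ωB97M-V/def2-TZVP//B3LYP-D3(BJ)/def2-SVP in the gas phase lies 9.7 kcal/mol over the calculated value.

B: And the first correction?

A: That brings a barrier of 7.3 kcal/mol in electronic energy with zero-point energy above the reactant at its lowest located minimum at ωB97M-V/def2-TZVP//B3LYP-D3(BJ)/def2-SVP in the gas phase.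

B: Enthalpy?

A: Here the step has a barrier of 6.5 kcal/mol in enthalpy above the reactant at its lowest located minimum at ωB97M-V/def2-TZVP//B3LYP-D3(BJ)/def2-SVP in the gas phase.

B: What exactly is the free energy of activation?

A: It is the gap between the saddle point and the reactant that enters the rate constant of the step.

B: Its value?

A: The harmonic treatment yields a barrier of 9.1 kcal/mol in free energy (harmonic, 1 atm) above the reactant at its lowest located minimum at ωB97M-V/def2-TZVP//B3LYP-D3(BJ)/def2-SVP in the gas phase.

B: And with the low modes treated separately?

A: The calculation then has a barrier of 8.4 kcal/mol in free energy (low modes after Grimme, 1 atm) above the reactant at its lowest located minimum at ωB97M-V/def2-TZVP//B3LYP-D3(BJ)/def2-SVP in the gas phase.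

B: What about the standard state?

A: The harmonic route has a barrier of 9.1 kcal/mol in free energy (harmonic, 1 M) above the reactant at its lowest located minimum at ωB97M-V/def2-TZVP//B3LYP-D3(BJ)/def2-SVP in the gas phase. The low-mode route has a barrier of 8.4 kcal/mol in free energy (low modes after Grimme, 1 M) above the reactant at its lowest located minimum at ωB97M-V/def2-TZVP//B3LYP-D3(BJ)/def2-SVP in the gas phase.

B: Now keep the geometries and vary the method.

A: On the geometries optimised at B3LYP-D3(BJ)/def2-SVP, the saddle point's and those of the minima on both sides, the barrier in electronic energy above the reactant at its lowest located minimum in the gas phase comes to 7.1 kcal/mol at B3LYP-D3(BJ)/def2-SVP, 7.9 kcal/mol at B3LYP-D3(BJ)/def2-TZVP, 7.1 kcal/mol at M06-2X/6-31G(d), 7.8 kcal/mol at ωB97X-D/def2-SVP and 7.3 kcal/mol at ωB97M-V/def2-TZVP.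

B: How does each compare with the method of the geometries?

A: With B3LYP-D3(BJ)/def2-SVP as the reference, B3LYP-D3(BJ)/def2-TZVP//B3LYP-D3(BJ)/def2-SVP moves the barrier, counted from the reactant at its lowest located minimum, by no more than 0.8 kcal/mol, in electronic energy in the gas phase: the two values count as about the same. From B3LYP-D3(BJ)/def2-SVP to M06-2X/6-31G(d)//B3LYP-D3(BJ)/def2-SVP the barrier, counted from the reactant at its lowest located minimum, moves by 0.0 kcal/mol: the two values count as about the same; both barriers are in electronic energy in the gas phase. With B3LYP-D3(BJ)/def2-SVP as the reference, ωB97X-D/def2-SVP//B3LYP-D3(BJ)/def2-SVP moves the barrier, counted from the reactant at its lowest located minimum, by no more than 0.7 kcal/mol, in electronic energy in the gas phase: the two values count as about the same.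

B: Where does the step lead?

A: It ends on a reaction energy that comes to 0.5 kcal/mol in electronic energy between the minima at the two ends of the path at ωB97M-V/def2-TZVP//B3LYP-D3(BJ)/def2-SVP in the gas phase.

B: Any other counts?

A: One is a reaction energy that comes to -0.4 kcal/mol in electronic energy between the minima at the two ends of the path at B3LYP-D3(BJ)/def2-SVP in the gas phase. Another is a reaction energy that comes to 0.3 kcal/mol in electronic energy between the reactant and the product, each at its lowest located minimum at ωB97M-V/def2-TZVP//B3LYP-D3(BJ)/def2-SVP in the gas phase. The blind forecast of 3.0 kcal/mol for the reaction energy in electronic energy between the reactant and the product, each at its lowest located minimum at ωB97M-V/def2-TZVP//B3LYP-D3(BJ)/def2-SVP in the gas phase lies 2.7 kcal/mol over the calculated value.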